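Start with what is drawn on the board, `c1ccc([N+:2](=[CH2:6])[O-:5])cc1` beside `COCC[C:3]#[CH:8]`. In the phenyl-bearing molecule, N2 carries a formal plus charge, the phenyl ring and O5, which carries a formal minus charge. C6 is a bare methylene end, double-bonded to N2. In the second molecule, C8 is the terminal carbon with its one hydrogen. C3 carries a chain of two methylene units that ends in the methoxy group.

What can these two partners do? C6 and O5 are the two ends that can reach the triple bond, and you can pair them with its carbons in two ways. On the substituted carbon at carbon path you get `c1ccc([N+:2](=[CH2:6])[O-:5])cc1.COCC[C:3]#[CH:8]>>COCC[C:3]1=[CH:8][O:5][N:2](c2ccccc2)[CH2:6]1`, where C6-C3 and O5-C8 form. On the substituted carbon at oxygen path you get `c1ccc([N+:2](=[CH2:6])[O-:5])cc1.COCC[C:3]#[CH:8]>>COCC[C:3]1=[CH:8][CH2:6][N:2](c2ccccc2)[O:5]1`, where C6-C8 and O5-C3 form. Both paths close a ring of five atoms, and in both C6-N2 drops to a single bond and C3-C8 drops to a double bond. Now compare the two products. In `COCC[C:3]1=[CH:8][O:5][N:2](c2ccccc2)[CH2:6]1`, the chain-bearing C3 is bonded to C6, and O5 is bonded to C8. In `COCC[C:3]1=[CH:8][CH2:6][N:2](c2ccccc2)[O:5]1`, the chain-bearing C3 is bonded to O5, and C8 is bonded to C6.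

What would you expect from the structures alone? The forecaster reasoned that O5 was the most nucleophilic end of the dipole. It reasoned that C8 had the larger coefficient in the filled pi orbital of the triple bond and should pair with C6. The forecaster pictured the chain on C3 beside O5, a lone atom with no appendages. It judged that the rival pairing would bring the chain up to C6 and the phenyl-bearing nitrogen. The forecaster expected that the substituted carbon at oxygen path would have the lower barrier.

Energies are given in electronic energy at ωB97M-V/def2-TZVP//B3LYP-D3(BJ)/def2-SVP in the gas phase and a barrier is counted from the separated molecules, unless something else is named. The blind forecast that the substituted carbon at oxygen path would have the lower barrier does not hold: the barrier in electronic energy above the separated molecules at ωB97M-V/def2-TZVP//B3LYP-D3(BJ)/def2-SVP in the gas phase on the substituted carbon at carbon path, 9.8 kcal/mol, and that on the substituted carbon at oxygen path, 10.5 kcal/mol, are about the same.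

So what do the two saddle points look like? Take the substituted carbon at carbon path, where the optimised structure has C6-C3 at 2.19 Å and O5-C8 at 2.17 Å at the transition state of the substituted carbon at carbon path. How far have these two bonds come? To answer that you need one definition: by bond order is meant the Wiberg bond order in the IAO basis, at B3LYP-D3(BJ)/def2-SVP. C6-C3 stands at 33% of its change in bond order at the transition state of the substituted carbon at carbon path, and O5-C8 stands at 27% of its change in bond order.

Now turn to the other pairing, whose saddle point has C6-C8 at 2.17 Å and O5-C3 at 2.27 Å at the transition state of the substituted carbon at oxygen path. C6-C8 stands at 34% of its change in bond order, and O5-C3 stands at 23% of its change in bond order. Where do these structures sit along their paths? The transition state is early in both paths.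

How far apart are the two barriers? The barrier in electronic energy above the separated molecules at ωB97M-V/def2-TZVP//B3LYP-D3(BJ)/def2-SVP in the gas phase of the substituted carbon at oxygen path and that of the substituted carbon at carbon path lie 0.7 kcal/mol apart, which counts as about the same. Can you name one path here? The substituted carbon at carbon path and the substituted carbon at oxygen path lie too close to name a winner.

You can also read the two saddle points at the level of the geometries. There, the barrier in electronic energy above the separated molecules at B3LYP-D3(BJ)/def2-SVP in the gas phase on the substituted carbon at carbon path, 3.6 kcal/mol, is lower than that on the substituted carbon at oxygen path, 4.9 kcal/mol.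

And what about the two products? The reaction energy in electronic energy between the separate, relaxed molecules of the two sides at ωB97M-V/def2-TZVP//B3LYP-D3(BJ)/def2-SVP in the gas phase on the substituted carbon at oxygen path, -53.6 kcal/mol, is lower than that on the substituted carbon at carbon path, -52.5 kcal/mol.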